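How does `CCC[CH2:9][C:5](=O)[CH:8]=[N+:3]=[N-:2]` lose its nitrogen and end up as `CCCCC=C=O`?

Start with the bonds that have to be made and broken. C9-C8 forms, while C9-C5 and C8-N3 break. C5-C8 rises to a double bond. N3-N2 is drawn double in the reactant and triple in the product, where the two nitrogen atoms leave as `N#N`. With every reacting atom labelled, the whole change is `CCC[CH2:9][C:5](=O)[CH:8]=[N+:3]=[N-:2]>>CCC[CH2:9][CH:8]=[C:5]=O.[N:3]#[N:2]`.

Take the reactant slowly, atom by atom. C5 is the carbonyl carbon, and it carries the oxygen, C8 and the butyl chain, which is attached through C9. C8 carries one hydrogen and the diazo group. In that group N3 bears the formal positive charge and the terminal N2 the formal negative one. In the product, C9 sits on C8, and C5 has two neighbours, the oxygen and C8. So the butyl chain moves from one carbon to its neighbour, and it arrives at the carbon that gives up the nitrogen.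

That leaves three things to settle. How high is the barrier? Where on the path does the transition state lie? And do the bonds change together, or one after the other?

Two conventions apply from here on. Energies are given in electronic energy at B3LYP-D3(BJ)/def2-SVP in the gas phase, unless something else is named, and a barrier is counted from the minimum at the reactant end of the path. Also, the bond orders are of Wiberg's kind, in the IAO basis.

Now walk along the path from the reactant end. Three bonds deserve your attention: the gap between C9 and C8, where the new bond has to appear, the C9-C5 bond that the chain must leave, and the C8-N3 bond to the departing nitrogen. The top of the climb is the place to read all three. In the calculation, 38% into the stretch of the path in which the bonds change, the electronic energy at B3LYP-D3(BJ)/def2-SVP in the gas phase stands at 43.9 kcal/mol above the minimum at the reactant end of the path; C9-C8 is 2.23 Å long (bond order 0.17), C9-C5 is 1.59 Å long (0.80), C8-N3 is 2.18 Å long (0.22).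

Where does that put the transition state? The transition state lies at 38% of the stretch of the path in which the bonds change, and judged by how far the bond changes have come, the transition state is early. How does C8-N3 stand against the other two bonds at this point? C8-N3 is further along than C9-C8 at the transition state, and at the transition state, C9-C5 is less advanced than C8-N3.

Stay at the top a moment for the height of the climb. The path's own figure is a 43.9 kcal/mol barrier in electronic energy above the minimum at the reactant end of the path at B3LYP-D3(BJ)/def2-SVP in the gas phase. Beside it stands a 33.6 kcal/mol barrier in electronic energy above the minimum at the reactant end of the path at ωB97M-V/def2-TZVP//B3LYP-D3(BJ)/def2-SVP in the gas phase.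

Now move on towards the product end, and keep your eye on C9. How much of a bond does it have to C8, and how much to C5? And what remains between C8 and N3? 73% into the stretch of the path in which the bonds change, the electronic energy at B3LYP-D3(BJ)/def2-SVP in the gas phase stands at 26.8 kcal/mol above the minimum at the reactant end of the path; C9-C8 is 1.87 Å long (bond order 0.64), C9-C5 is 1.92 Å long (0.29), C8-N3 is 2.68 Å long (0.01).

Last comes the question of sequence. Is there an intermediate to stop at on the way? The path runs in one stage. As for the bonds in that stretch, along the path C8-N3 changes before C9-C8, and along the path C8-N3 changes before C9-C5.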